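Student: Here is my step, `N1(C2N([C@@H](C)CN=2)C[C@@H:6]1C(C)C)CCCCC1CCCCC1.C1(c2ccccc2C([N:7]1[O:9])=O)=O>>C1CCC(CCCCN2C3=NC[C@@H](N3C[C:6]2C(C)C)C)CC1.C1([N:7](C(c2ccccc21)=O)[OH:9])=O`: what can I work out from the drawing, and what does the calculation add to it?

Tutor: Begin with the neighbours of the reacting atoms. C6 carries H6, an isopropyl group, a ring methylene and a ring nitrogen. That nitrogen bears the cyclohexylbutyl chain and is joined to a carbon with three nitrogens on it. On the other partner, O9 sits on N7, and N7 stands between the two carbonyl groups of the phthalimide. Now compare the two sides of the drawing. H6 stands on C6 on the left and on O9 on the right: C6-H6 breaks and H6-O9 forms. As drawn, the step is a hydrogen atom transfer to the phthalimide N-oxyl radical.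

What stays open is how long each bond is at the transition state, how high the step stands and where it finishes. Take the two outer pictures for a start. The substrate has C6-H6 of length 1.10 Å at the path's reactant end, and the product side has H6-O9 at 0.99 Å at the path's end. And between them, what does the transition state look like? The saddle point shows 1.31 Å for H6-O9 and 1.26 Å for C6-H6 at the saddle point.

O9 also sits on N7: how long is N7-O9 in each picture? Its computed lengths are an N7-O9 distance of 1.25 Å at the path's reactant end, an N7-O9 distance of 1.32 Å at the saddle and an N7-O9 distance of 1.36 Å at the end of the path.

How high is the step, then? For the energies, values are gas-phase electronic energy, measured from the two partners' complex. A neural network potential named OrbMol v2 produced the energies and geometries. The potential was built to copy ωB97M-V with def2-TZVPD. The electronic energies were corrected by a small network taught on related steps at the potential's target DFT level. The computation gives an activation barrier of 16.9 kcal/mol. And where does the step finish? It comes with a 6.9 kcal/mol reaction energy, between the minima at either end, the products lying together as one complex. The start is one located arrangement of the partners, in one conformer, which need not be the lowest. Zero-point energy is missing from the electronic energies, while a hydrogen moves in this step.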